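In `COC(C[C:6]#[CH:3])OC.C1CO[BH:4]O1>>COC(C[C:6](=[CH2:3])[B:4]1OCCO1)OC`, C3 is the terminal carbon of a triple bond and carries one hydrogen, while C6, the other end of that bond, bears a methylene group that leads on to a carbon with two methoxy groups. B4 is bonded to two ring oxygens and to H4. As drawn, from left to right, this step is a hydroboration of an alkyne by a free monomeric borane, boron and hydrogen adding to one side over four centres. Here partner A is `[CH:3]#[C:6]CC(OC)OC`, which bears C3 and C6, and partner B is `[BH:4]1OCCO1`, which bears B4 and H4. Comparing the two sides of the drawing, C6-B4 and C3-H4 form, B4-H4 breaks, and C6-C3, drawn triple on the left, is drawn double on the right. H4 ends on the terminal carbon and boron on the inner one.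

Three questions are open: how far each bond has come at the saddle point, which partner gives electrons there, and what it costs to bring each partner into shape. By bond order is meant the Wiberg bond order in the IAO basis, by charge the IAO charge, at B3LYP-D3(BJ)/def2-SVP.

The saddle point has a single imaginary frequency of 659i cm-1, and the optimised structure shows lengths of 1.73 Å for C6-B4 and 1.66 Å for C3-H4 and 1.28 Å for B4-H4 at the transition state. Which of the two new bonds has come further? C6-B4 is further along than C3-H4 at the transition state, because the bond order of C6-B4 at the transition state, 0.54, is larger than that of C3-H4, 0.19. Counted against the whole path, C6-B4 has made 55% of its change in bond order at the transition state, C3-H4 has made 20% of its change in bond order, and B4-H4 has made 34% of its change in bond order. What remains of the drawn triple bond? The same structure has C6-C3 with a bond order of 2.17. Where between the two ends does this point lie? On average the three forming and breaking bonds stand at 36% of their change in bond order, and the saddle point is early. Is there any intermediate stop on the way? In the calculation, the path has a single stage. Which motion carries the system across the saddle? Of the stretching of the three forming and breaking bonds in the imaginary mode, C3-H4 makes up 81%.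

Now the flow of electrons between the partners. Partner A has given up 0.20 e of charge at the transition state, and partner B has taken up 0.20 e of charge at the transition state. At the terminal carbon, the calculation has C3 with a charge of -0.24 e at the reactant end of the path and then C3 with a charge of -0.07 e at the transition state.

The energies come next. The setting, unless another is named: electronic energy, PBE0-D3(BJ)/def2-SVP//B3LYP-D3(BJ)/def2-SVP, the gas phase, with a barrier measured from the separated molecules. What does it cost to bend each partner into its shape at the saddle point? The electronic distortion energy of partner A at B3LYP-D3(BJ)/def2-SVP in the gas phase, 7.6 kcal/mol, is smaller than that of partner B, 30.2 kcal/mol. Set against this cost is an electronic interaction energy of -8.5 kcal/mol between the two distorted partners at the transition state at B3LYP-D3(BJ)/def2-SVP in the gas phase. How high, then, is the step? The calculation gives a barrier that comes to 22.5 kcal/mol above the separated molecules, in electronic energy at PBE0-D3(BJ)/def2-SVP//B3LYP-D3(BJ)/def2-SVP in the gas phase. Where does the step end? It arrives at `C=C(CC(OC)OC)B1OCCO1`, with a -56.2 kcal/mol reaction energy between the separate, relaxed molecules of the two sides, in electronic energy at PBE0-D3(BJ)/def2-SVP//B3LYP-D3(BJ)/def2-SVP in the gas phase. This step's barrier is better taken from ωB97M-V/def2-TZVP, which on the same geometries gives 32.6 kcal/mol. For steps of this kind ωB97M-V/def2-TZVP puts the reaction energy about 8 kcal/mol higher than PBE0-D3(BJ)/def2-SVP does, which would make it about -48 kcal/mol for this step.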